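In `FC(F)[C:1]#[N+:6][S-:9].C[CH:7]=[O:5]>>C[C@@H:7]1[S:9][N:6]=[C:1](C(F)F)[O:5]1` the new bonds to be made are C1-O5 and S9-C7, while the multiple bonds C1-N6 and O5-C7 give up one bond each. As drawn, from left to right, this step is a 1,3-dipolar cycloaddition of a nitrile sulfide to a carbonyl group. The left side holds two molecules. The nitrile sulfide `FC(F)[C:1]#[N+:6][S-:9]` is a chain of C1, N6 and S9, drawn with a triple bond between C1 and N6, a formal positive charge on N6 and a formal negative charge on S9; a difluoromethyl group sits on C1. The second molecule, `C[CH:7]=[O:5]`, is acetaldehyde: its carbonyl group is the double bond between O5 and C7, and a methyl group sits on C7. The right side is one molecule, `C[C@H:7]1[O:5][C:1](C(F)F)=[N:6][S:9]1`, drawn with no formal charges. It contains a five-membered ring. Carbonyl oxygen O5 now links C1 and C7, and the chain's sulfur end S9 is joined to C7. C1-N6 is drawn as a double bond, and O5-C7 drops to a single bond. C7 is drawn as a stereocentre in one configuration. Geometries, harmonic frequencies and energies are all computed at B3LYP-D3(BJ)/def2-SVP in the gas phase; the two reaction energies told here are taken between the separate, relaxed molecules of the two sides, as the product side's energy less the reactant side's; throughout this class two molecules become one; each species counts as an ideal gas at 1 atm, 298.15 K. In electronic energy the reaction energy is -38.5 kcal/mol, in free energy -20.6 kcal/mol: this step's correction comes to +17.9 kcal/mol. By itself the entropy term is +14.9 kcal/mol: of two molecules' translation and rotation only one molecule's is left in the product; the rest of the correction, +3.0 kcal/mol, is zero-point energy and thermal enthalpy. Leaving the class aside and counting all 22,021 computed steps in which two molecules become one, none larger than 28 non-hydrogen atoms, the corrections have their median at +18.1 kcal/mol; +16.1 kcal/mol to +19.7 kcal/mol holds four in five; where no class is known, add 18.1 kcal/mol to the electronic reaction energy and keep a margin of 2.0 kcal/mol. That margin comes from the classes counted, most of them cycloadditions, and does not hold for every class: many steps that join two molecules add only about 15 kcal/mol. In this class by itself 63 steps are counted: a median correction of +17.1 kcal/mol, with four in five from +15.7 kcal/mol to +18.1 kcal/mol; the step told here stands inside that range. For a further step of the class: add 17.1 kcal/mol to its electronic reaction energy to obtain the one in free energy; margin 1.4 kcal/mol (how far that range reaches from its median); neither margin says how accurate a reaction energy is at this level: each measures the spread of the correction. This step by the coarser rule: -20.4 kcal/mol, against -20.6 kcal/mol from the calculation, a gap of 0.2 kcal/mol, inside that rule's margin of 2.0 kcal/mol. With the class known, -38.5 kcal/mol plus 17.1 kcal/mol comes to -21.4 kcal/mol, which leaves 0.8 kcal/mol to the computed -20.6 kcal/mol, inside the class's margin of 1.4 kcal/mol; of the two the rule by the count of molecules lands nearer. This step's electronic reaction energy is better taken from ωB97M-V/def2-TZVP, which on the same geometries gives -47.2 kcal/mol.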